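`CO[C:1]1=[CH:6][CH2:10][S:4](=O)(=O)[CH2:9][CH:8]=[CH:3]1>>CO/[C:1]([CH:6]=[CH2:10])=[CH:3]/[CH:8]=[CH2:9].O=[S:4]=O`

`N#Cc1cccc([C:1]2=[CH:6][CH2:10][S:4](=O)(=O)[CH2:9][CH:8]=[CH:3]2)c1>>N#Cc1cccc(/[C:1]([CH:6]=[CH2:10])=[CH:3]/[CH:8]=[CH2:9])c1.O=[S:4]=O`

The two reactions shown share their class: either one, taken from left to right as drawn, is a cheletropic loss of sulfur dioxide from a 2,7-dihydrothiepine 1,1-dioxide to a hexa-1,3,5-triene whose middle double bond is cis along the chain.

One thing differs between the two structures: the group on C1, a methoxy group in the methoxy member and a 3-cyanophenyl group in the 3-cyanophenyl member. In the methoxy member an oxygen links C1 to the methyl group. In the 3-cyanophenyl member a carbon of the benzene ring is bonded straight to C1, with the cyano group two ring bonds away from that carbon. The rest of this note is the same for both reactions. Left-hand side: one molecule, a seven-membered ring with a single sulfur atom that carries two oxygens. Right-hand side: two molecules, an open-chain triene and sulfur dioxide. C10-S4 and C9-S4 break, which opens the ring and leaves S4 bonded to its two oxygens alone. C10-C6, C1-C3 and C8-C9: each rises to a double bond. C6-C1 and C3-C8: each drops to a single bond. On each side the group sits on C1, an atom whose bonds change, through C6-C1 and C1-C3. The bonds to sulfur on the left-hand side are further off: C6 stands between C1 and C10, and C3 and C8 between C1 and C9. On the right-hand side C6 and C3 are the neighbours of C1 in the chain, with C10 and C9 at its ends.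

Two reaction energies within 1.0 kcal/mol of each other are too close to call; otherwise the more negative one is named as the lower; right-hand side less left-hand side, taken between the separate, relaxed molecules of the two sides: that is either member's reaction energy; structures are not part of the comparison: reactants and products are the gas-phase ones in both media; the level B3LYP-D3(BJ)/def2-SVP and electronic energy are common to the four reaction energies.

In the gas phase the reaction energy of the methoxy member is 11.7 kcal/mol and that of the 3-cyanophenyl member 13.1 kcal/mol: a difference of 1.4 kcal/mol, and the methoxy member lies lower.

Taken in a conductor-like polarizable continuum model of acetonitrile, the reaction energy is 14.6 kcal/mol in the methoxy member's case and 16.5 kcal/mol in the 3-cyanophenyl member's; the difference comes to 1.9 kcal/mol, and the lower value belongs to the methoxy member.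

The difference, the 3-cyanophenyl member's reaction energy less the methoxy member's, is what a formal exchange would cost or give: the 3-cyanophenyl member's reaction forwards together with the methoxy member's backwards.

The methoxy member's reaction energy shifts by +2.9 kcal/mol between the gas phase and the conductor-like model of acetonitrile; the 3-cyanophenyl member's shifts by +3.4 kcal/mol; that takes the difference from +1.4 kcal/mol to +1.9 kcal/mol: a change of 0.5 kcal/mol.

For this class the count runs over 128 pairs, which draw on 92 reactions: the median sizes are 3.0 kcal/mol for the shift of a reaction energy and 0.4 kcal/mol for the change of a difference; in eight pairs out of ten the change stays at 0.7 kcal/mol or less; 82 pairs can be ranked in the gas phase, and in the conductor-like model of acetonitrile the ranking is unchanged in 70, reversed in none and lost, as too close, in 12; this pair was itself counted.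

Given a further pair from this class, the difference in the gas phase is kept as the estimate in the conductor-like model of acetonitrile, with 0.7 kcal/mol either way covering eight cases out of ten; the lower member stays the lower in 70 of 82 pairs that can be ranked; one reaction energy alone shifts by 3.0 kcal/mol in the median, at least double the 0.4 kcal/mol of a difference; whether the continuum model is right in itself, these counts do not say.

In this pair the difference changes by 0.5 kcal/mol, within the rule's 0.7 kcal/mol; and the methoxy member keeps the lower reaction energy from the gas phase to the conductor-like model of acetonitrile.

How often such an estimate holds was counted on some computed cases of the class; for further cases it may hold less often.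

On the same geometries the more reliable ωB97M-V/def2-TZVP gives gas-phase reaction energies of +20.5 kcal/mol for the methoxy member and +21.0 kcal/mol for the 3-cyanophenyl member.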